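Question: how high is the barrier of the step `CC[C:9](/[CH:1]=[N:7]/COC(C)=O)=[N+:8]=[N-:4]>>CC[c:9]1[cH:1][n:7](COC(C)=O)[n:4][n:8]1`, and what does its transition state look like?

The forecaster could see the structures, the bonds that change, the level and the medium; it could see no number of the calculation. As drawn, from left to right, this step is a ring closure of an alpha-diazoimine to a 1,2,3-triazole. In the drawing, C9 carries the ethyl group and the diazo group, with the positive charge on the inner nitrogen N8 and the negative charge on the terminal nitrogen N4. C1 carries one hydrogen, is joined to C9 and stands in a double bond to the imine nitrogen N7. N7 carries the side chain with the ester group. One bond forms, N7-N4, and none breaks. The product is a five-membered ring.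

The forecaster reasoned that the six pi electrons of the diazo and imine units would reorganize into the sextet of the ring. It argued that this gain and the relief of charge separation in the diazo group should make the closure strongly exothermic. The ethyl group should have little effect on the forming bond. The ester group should pull weakly on the lone pair of N7, and that pull should raise the barrier by a small amount. The forecaster assumed that the imine geometry would allow N7 and N4 to come near one another. The forecaster pictured the lone pair of N7 completing the new bond while the pi system rearranged. The forecaster inferred its figure for the barrier from this strong drive and this small penalty. The forecaster expected an early transition state because the closure should be strongly downhill, and it expected N7-N4 to be still clearly longer there than the bond in the ring.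

The answer takes the geometry of the saddle point, then the bonding there, then the energies. The calculation locates a transition state with a single imaginary frequency of 185i cm-1, and the path runs in one stage. The optimised structure has N7-N4 measuring 2.30 Å at the transition state. The forecast of 2.05 Å for N7-N4 turned out 0.25 Å too short. The closed ring has N7-N4 measuring 1.35 Å at the product end of the path.

The bonding comes next, and here the bond orders are of Wiberg's kind, in the IAO basis and the charges are IAO charges, at B3LYP-D3(BJ)/def2-SVP. The new bond stands at an N7-N4 bond order of 0.30 at the transition state. Other bonds of the chain carry a C1-C9 bond order of 1.22, an N7-C1 bond order of 1.66 and an N8-N4 bond order of 2.24. N7-N4 stands at 19% of its change in bond order. As for the look of the saddle point, the blind forecast that the transition state would be early holds: the saddle point is early.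

That leaves the energies, and unless something else is named, barriers are counted from the reactant at its lowest located minimum and given in electronic energy, in the gas phase, at ωB97M-V/def2-TZVP//B3LYP-D3(BJ)/def2-SVP. The closure of the ring comes with a -26.6 kcal/mol reaction energy in electronic energy between the reactant and the product, each at its lowest located minimum at ωB97M-V/def2-TZVP//B3LYP-D3(BJ)/def2-SVP in the gas phase. The way to the saddle point has a barrier of 10.0 kcal/mol in electronic energy above the reactant at its lowest located minimum at ωB97M-V/def2-TZVP//B3LYP-D3(BJ)/def2-SVP in the gas phase. The blind forecast of 12.0 kcal/mol for the barrier in electronic energy above the reactant at its lowest located minimum at ωB97M-V/def2-TZVP//B3LYP-D3(BJ)/def2-SVP in the gas phase turned out 2.0 kcal/mol too high, which counts as a hit.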